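`C[C:6]12N[C:9]1(O)[N:7]=[CH:4]2`

Notes to self on the bonds that change. C9-C6 breaks, and that is the only bond as drawn that is lost outright. Nothing new forms between atoms that were unbonded. The reactant is `C[C:6]12N[C:9]1(O)[N:7]=[CH:4]2`, the product `C[c:6]1[nH][c:9](O)[n:7][cH:4]1`.

Reading the reactant as drawn: C6 carries the methyl group and is bonded to C4, to C9 and to the amine nitrogen. C9 carries the hydroxyl group and is bonded to N7, to C6 and to the same amine nitrogen. So C6, C9 and that nitrogen make a three-membered ring, and C6, C4, N7 and C9 make a four-membered ring, the two sharing the central bond. Take that shared bond away and the outer five atoms remain as one ring, which is the product as drawn, with methyl and hydroxyl still on their carbons.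

At the saddle point the reacting atoms C6 and C9 form a ring of three atoms with the bridging nitrogen.

The geometries, meaning the saddle point and the minima on both sides, were optimised at B3LYP-D3(BJ)/def2-SVP. The other two levels are single points on those structures.

What I want to keep for later: how high is the climb for opening this bicycle? By how much does the number move when the level is changed, and in which direction?

Convention before any energy: the level is B3LYP-D3(BJ)/def2-SVP in the gas phase and the energies are given in electronic energy, unless something else is named; a barrier is counted from the minimum at the reactant end of the path.

Shifts come ahead of the absolute values, taking the levels in turn. Going to the M06-2X level, set against B3LYP-D3(BJ)/def2-SVP, M06-2X/def2-TZVP//B3LYP-D3(BJ)/def2-SVP raises the barrier, counted from the minimum at the reactant end of the path, by 1.1 kcal/mol, both in electronic energy in the gas phase. For the other single-point level, set against B3LYP-D3(BJ)/def2-SVP, ωB97M-V/def2-TZVP//B3LYP-D3(BJ)/def2-SVP raises the barrier, counted from the minimum at the reactant end of the path, by 1.8 kcal/mol, both in electronic energy in the gas phase.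

Now the barriers themselves, same order of levels: the barrier in electronic energy above the minimum at the reactant end of the path in the gas phase, always with the saddle point and the minima on both sides as optimised at B3LYP-D3(BJ)/def2-SVP, comes to 12.8 kcal/mol at B3LYP-D3(BJ)/def2-SVP, 14.0 kcal/mol at M06-2X/def2-TZVP and 14.7 kcal/mol at ωB97M-V/def2-TZVP.

Reaction energies get their own paragraph. On the geometry's own level the ring opening comes with a -87.8 kcal/mol reaction energy in electronic energy between the minima at the two ends of the path at B3LYP-D3(BJ)/def2-SVP in the gas phase. The next level in line has a -82.3 kcal/mol reaction energy in electronic energy between the minima at the two ends of the path at M06-2X/def2-TZVP//B3LYP-D3(BJ)/def2-SVP in the gas phase. The remaining one returns a -80.7 kcal/mol reaction energy in electronic energy between the minima at the two ends of the path at ωB97M-V/def2-TZVP//B3LYP-D3(BJ)/def2-SVP in the gas phase.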